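`C[CH2:5][C@@:2](C)(N)[CH2:4][O:9]O`

Student: If I swap the methyl group on C5 for a hydroxy group, what happens to this rearrangement?

Tutor: Begin with the single change. The methyl member starts from `C[CH2:5][C@@:2](C)(N)[CH2:4][O:9]O` and the hydroxy member from `C[C@@:2](N)([CH2:5]O)[CH2:4][O:9]O`. The varied group sits directly on C5, and C5 is one of the reacting atoms. Everything else in the two structures is alike.

Here is the step itself, written for the methyl member: `C[CH2:5][C@@:2](C)(N)[CH2:4][O:9]O>>C[CH2:5][CH2:4][C@@:2](C)(N)[O:9]O`. C5 leaves C2, which means C2-C5 breaks, and C4-C5 forms. The peroxy oxygen O9 travels the opposite way: C4-O9 breaks and C2-O9 forms. The four reacting atoms C2, C4, C5 and O9 make up a ring of four atoms at the transition state.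

What is open, then? How high is the barrier in each member? Which of the four bonds has come further at the saddle point, and does the group on C5 alter any distance there? Where does the step end in energy?

A word on conventions before any energy: what follows is electronic energy at ωB97M-V/def2-TZVP on geometries from B3LYP-D3(BJ)/def2-SVP in the gas phase wherever nothing else is named, with each barrier counted from the minimum at the reactant end of the path. For the barrier, the computed result is that from the methyl member to the hydroxy member the barrier in electronic energy above the minimum at the reactant end of the path at ωB97M-V/def2-TZVP//B3LYP-D3(BJ)/def2-SVP in the gas phase goes up by 1.9 kcal/mol, from 82.3 kcal/mol to 84.2 kcal/mol.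

Now the transition states, and one definition is needed: by bond order is meant the Wiberg bond order in the IAO basis, at B3LYP-D3(BJ)/def2-SVP. As to its place along the path, the transition state is central in both members.

The varied group is on C5. The bonds to ask about next are the two at that atom, C2-C5 and C4-C5. In the calculation, C2-C5 is further along than C4-C5 at the transition state of the methyl member, and at the transition state of the hydroxy member, C4-C5 is less advanced than C2-C5.

Next come the two bonds at O9. Here at the transition state of the methyl member, C4-O9 is further along than C2-O9, and at the transition state of the hydroxy member, C2-O9 is less advanced than C4-O9.

What about the two forming bonds set against each other? The optimised saddle points have it that at the transition state of the methyl member, C2-O9 is less advanced than C4-C5, and C4-C5 is further along than C2-O9 at the transition state of the hydroxy member.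

For the two breaking bonds, at the transition state of the hydroxy member, C2-C5 and C4-O9 are about equally far along.

Now set the members side by side. Across the geometry, the two members are about the same in the C4-C5 distance, the C2-O9 distance, the C2-C5 distance, the mean share of their change in bond order that the four forming and breaking bonds have made and the synchronicity, all at the transition state. One distance stands apart: C4-O9 at the transition state of the hydroxy member, 2.06 Å, is longer than that bond at the transition state of the methyl member, 2.00 Å.

Finally, the end of the step: the reaction energy in electronic energy between the minima at the two ends of the path at ωB97M-V/def2-TZVP//B3LYP-D3(BJ)/def2-SVP in the gas phase for the methyl member, -7.6 kcal/mol, and that for the hydroxy member, -7.4 kcal/mol, are about the same.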